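The step is drawn as `CS(=O)(=O)[C:9]([CH:3]=[CH2:7])=[CH2:5].COC(=O)C[CH:4]=[O:2]>>COC(=O)C[C@@H:4]1[CH2:5][C:9](S(C)(=O)=O)=[CH:3][CH2:7][O:2]1`. On the left, a methylsulfonyl group sits on C9, the carbon bonded to the methylene end C5 and to C3, and C3 in turn carries the methylene end C7. The other molecule is an aldehyde: C4 is double-bonded to O2 and bears one hydrogen and a methylene group, and that single methylene group separates C4 from the ester group. The sulfonyl group stands next to C5. Two bonds form, C5-C4 and C7-O2, and the drawn product holds a six-membered ring of O2, C4, C5, C9, C3 and C7. C9-C3 rises to a double bond. C5-C9 drops to a single bond, C3-C7 drops to a single bond and C4-O2 drops to a single bond.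

The step drawn here, read from left to right, is a hetero-Diels-Alder reaction of a diene with a heterodienophile.

The calculation locates the exo saddle point, in which the reacting atoms form a ring of six atoms, at B3LYP-D3(BJ)/def2-SVP in the gas phase, and the minima on both sides come from that level too. Every other level here is a single point on those structures. How high is the barrier at the level of the geometry? What does each of the other levels give for this same saddle point? How far does each one stand from the geometry's own level?

Unless the sentence names something else, read every energy as electronic energy at B3LYP-D3(BJ)/def2-SVP in the gas phase and every barrier as measured from the separated molecules. The geometry's own level gives a 15.9 kcal/mol barrier in electronic energy above the separated molecules at B3LYP-D3(BJ)/def2-SVP in the gas phase. A first single point on the same structures yields a 23.8 kcal/mol barrier in electronic energy above the separated molecules at B3LYP/6-31G(d)//B3LYP-D3(BJ)/def2-SVP in the gas phase. A second has a 20.5 kcal/mol barrier in electronic energy above the separated molecules at B3LYP-D3(BJ)/def2-TZVP//B3LYP-D3(BJ)/def2-SVP in the gas phase. A third returns a 20.0 kcal/mol barrier in electronic energy above the separated molecules at ωB97X-D/def2-SVP//B3LYP-D3(BJ)/def2-SVP in the gas phase. The last of the series comes out with a 22.5 kcal/mol barrier in electronic energy above the separated molecules at ωB97X-D/6-311+G(d,p)//B3LYP-D3(BJ)/def2-SVP in the gas phase.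

Now the overall step, from the two molecules on the left to the ring on the right. The geometry's own level has a -36.1 kcal/mol reaction energy in electronic energy between the separate, relaxed molecules of the two sides at B3LYP-D3(BJ)/def2-SVP in the gas phase. The first single point yields a -23.1 kcal/mol reaction energy in electronic energy between the separate, relaxed molecules of the two sides at B3LYP/6-31G(d)//B3LYP-D3(BJ)/def2-SVP in the gas phase. The second has a -25.7 kcal/mol reaction energy in electronic energy between the separate, relaxed molecules of the two sides at B3LYP-D3(BJ)/def2-TZVP//B3LYP-D3(BJ)/def2-SVP in the gas phase. The third returns a -40.5 kcal/mol reaction energy in electronic energy between the separate, relaxed molecules of the two sides at ωB97X-D/def2-SVP//B3LYP-D3(BJ)/def2-SVP in the gas phase. The last comes out with a -32.6 kcal/mol reaction energy in electronic energy between the separate, relaxed molecules of the two sides at ωB97X-D/6-311+G(d,p)//B3LYP-D3(BJ)/def2-SVP in the gas phase.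

That leaves the third question, on the barrier of this one saddle point. For the first single point, with B3LYP-D3(BJ)/def2-SVP as the reference, B3LYP/6-31G(d)//B3LYP-D3(BJ)/def2-SVP gives a barrier, counted from the separated molecules, that is 7.9 kcal/mol higher, in electronic energy in the gas phase. For the second, with B3LYP-D3(BJ)/def2-SVP as the reference, B3LYP-D3(BJ)/def2-TZVP//B3LYP-D3(BJ)/def2-SVP gives a barrier, counted from the separated molecules, that is 4.6 kcal/mol higher, in electronic energy in the gas phase. For the third, with B3LYP-D3(BJ)/def2-SVP as the reference, ωB97X-D/def2-SVP//B3LYP-D3(BJ)/def2-SVP gives a barrier, counted from the separated molecules, that is 4.1 kcal/mol higher, in electronic energy in the gas phase. For the last, with B3LYP-D3(BJ)/def2-SVP as the reference, ωB97X-D/6-311+G(d,p)//B3LYP-D3(BJ)/def2-SVP gives a barrier, counted from the separated molecules, that is 6.6 kcal/mol higher, in electronic energy in the gas phase.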